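The bonds to make and to break can be read from `[N-:9]=[N+:8]=[O:1].COC[C:5](C(=O)OC)=[CH2:3]>>COC[C@@:5]1(C(=O)OC)[O:1][N:8]=[N:9][CH2:3]1`: O1-C5 forms, N9-C3 forms, O1-N8 drops to a single bond, and C5-C3 drops to a single bond. The step drawn here, read from left to right, is a 1,3-dipolar cycloaddition of nitrous oxide to an alkene.

What does each molecule bring to these bonds? The first, `[N-:9]=[N+:8]=[O:1]`, is a chain of three atoms with N8 in the middle, joined to O1 on one side and to N9 on the other. N8 carries the formal positive charge and N9 the formal negative charge.

The second, `[CH2:3]=[C:5](COC)C(=O)OC`, has its double bond between C3 and C5. C3 is a methylene end with two hydrogens. C5 carries two substituents, a methoxymethyl group and a methyl ester group.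

What is new in the product, `COC[C@:5]1(C(=O)OC)[CH2:3][N:9]=[N:8][O:1]1`? It has a five-membered ring of O1, N8, N9, C3 and C5, and it carries no formal charges. C5 is now a stereocentre, bearing the ring oxygen O1, the ring carbon C3 and both of its substituents.

The geometries come from B3LYP-D3(BJ)/def2-SVP; the barriers, electronic energies in the gas phase, count from the separated molecules.

27.7 kcal/mol at B3LYP/def2-SVP, 22.4 kcal/mol at B3LYP-D3(BJ)/def2-SVP: this step's barrier moves by -5.3 kcal/mol between the two. The class's own record, 79 steps computed alike: a median move of -5.7 kcal/mol, eight of ten from -6.5 kcal/mol to -4.7 kcal/mol: this step lies inside that span. What carries over to a next step computed alike is the barrier at B3LYP/def2-SVP plus the class's median, with an allowance of 1.0 kcal/mol, as an estimate of the barrier at B3LYP-D3(BJ)/def2-SVP: it held in eight of ten or more of these steps. With nothing added this step's barriers at B3LYP/def2-SVP and at B3LYP-D3(BJ)/def2-SVP lie 5.3 kcal/mol apart; the sum with the median, 22.0 kcal/mol, is 0.4 kcal/mol off, within the allowance. This step is one of the 79 steps counted.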